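`Fc1ccccc1[C:6]#[N+:3][O-:1].C1CC1[C:9]#[CH:5]>>Fc1ccccc1-[c:6]1[n:3][o:1][c:9](C2CC2)[cH:5]1`

`Fc1ccccc1[C:6]#[N+:3][O-:1].FC(F)(F)[C:9]#[CH:5]>>Fc1ccccc1-[c:6]1[n:3][o:1][c:9](C(F)(F)F)[cH:5]1`

Taken from left to right as drawn, each of the two reactions is a 1,3-dipolar cycloaddition of a nitrile oxide to an alkyne.

The single change between the two reactions is the group on C9: a cyclopropyl ring in the cyclopropyl member, a trifluoromethyl group in the trifluoromethyl member. Each left-hand side holds two separate molecules. One, identical in both members, is a nitrile oxide: C6 is triple-bonded to N3, N3 carries a positive formal charge and is bonded to O1, which carries a negative one, and C6 bears a benzene ring with a fluorine atom on the ring carbon adjacent to the point of attachment. The other is a terminal alkyne: C5, which carries a hydrogen, is triple-bonded to C9, and C9 bears the varied group. Each right-hand side holds one molecule, a five-membered ring of O1, N3, C6, C5 and C9 with no formal charges. Two bonds are new on this side: C6-C5 forms, and O1-C9 forms. These two bonds close the ring. Gone are the triple bonds between C6 and N3 and between C5 and C9; each of these atom pairs now stands as a ring bond. On the left-hand side the varied group is attached to C9, an alkyne carbon whose bonds change, and C9 is the neighbour of C5. On the right-hand side the group is attached to the same atom, now a ring carbon between O1 and C5: it stands directly on one end of the new O1-C9 bond and one atom away from the new C6-C5 bond.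

In the solvent model no structure is relaxed again: reactants and products stand as optimised in the gas phase; which member has the lower, that is the more negative, reaction energy is said only for differences above 1.0 kcal/mol; only the medium changes; the reaction energies stay electronic and at B3LYP-D3(BJ)/def2-SVP; right-hand side less left-hand side, taken between the separate, relaxed molecules of the two sides: that is either member's reaction energy.

The cyclopropyl member has a reaction energy of -82.9 kcal/mol in the gas phase, the trifluoromethyl member one of -84.1 kcal/mol: the trifluoromethyl member is lower in reaction energy by 1.2 kcal/mol.

The reaction energies in a conductor-like polarizable continuum model of toluene are -81.6 kcal/mol (the cyclopropyl member) and -82.5 kcal/mol (the trifluoromethyl member), 0.9 kcal/mol from each other: no lower member is named.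

The difference, the trifluoromethyl member's reaction energy less the cyclopropyl member's, is what a formal exchange would cost or give: the trifluoromethyl member's reaction forwards together with the cyclopropyl member's backwards.

On going from the gas phase to the conductor-like model of toluene the reaction energy of the cyclopropyl member shifts by +1.3 kcal/mol, the one of the trifluoromethyl member by +1.6 kcal/mol; with its sign, the difference is -1.2 kcal/mol before and -0.9 kcal/mol after the change, 0.3 kcal/mol apart.

For 245 counted pairs from 172 reactions of the class, the median sizes are 1.2 kcal/mol for the shift of a reaction energy and 0.2 kcal/mol for the change of a difference; in eight pairs out of ten the change stays at 0.4 kcal/mol or less; a lower member is named in the gas phase in 156 pairs; in the conductor-like model of toluene that member stays lower in 147, gives way in none, and the call is too close in 9; this pair is one of the pairs counted for the class.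

If a further pair from the class is to be judged, take the difference as it stands in the gas phase and use that value in the conductor-like model of toluene: eight pairs out of ten stay within 0.4 kcal/mol; the ranking is kept in 147 of 156 ranked pairs; single reaction energies are shifted at least twice as much, 1.2 kcal/mol against 0.2 kcal/mol in the median; what is measured is the change of medium, not the error of the continuum model.

Carried over unchanged, this pair's difference would be off by 0.3 kcal/mol, within the 0.4 kcal/mol allowed; in the gas phase the lower reaction energy belongs to the trifluoromethyl member; in the conductor-like model of toluene the call is too close.

How often such an estimate holds was counted on some computed cases of the class; for further cases it may hold less often.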